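`[CH:7]#[N+:3][NH-:6].Clc1cccc([C:5]#[N:9])c1`

The ring in which the bonds change at the saddle point holds five atoms, C7, N3, N6, C5 and N9, in the reaction `[CH:7]#[N+:3][NH-:6].Clc1cccc([C:5]#[N:9])c1>>Clc1cccc(-[c:5]2[nH:6][n:3][cH:7][n:9]2)c1`. As drawn, from left to right, this step is a 1,3-dipolar cycloaddition of a nitrile imine to a cyano group. The nitrile imine `[CH:7]#[N+:3][NH-:6]` is a chain of three atoms: C7 carries one hydrogen and is triply bonded to N3, N3 carries the formal positive charge and no hydrogen, and N6, singly bonded to N3, carries one hydrogen and the formal negative charge. The partner `[N:9]#[C:5]c1cccc(Cl)c1` is a benzene ring with a chlorine atom meta to the cyano group; C5 is the cyano carbon, attached to that ring, and N9 is the terminal cyano nitrogen, triply bonded to C5 and bearing no substituent. Two bonds form: C7-N9 forms between the carbon end of the nitrile imine and the cyano nitrogen, and N6-C5 forms between its nitrogen end and the cyano carbon. What is new in `Clc1cccc(-[c:5]2[n:9][cH:7][n:3][nH:6]2)c1` is a triazole ring, neutral as drawn, with the chlorophenyl group on C5 and one hydrogen each on N6 and C7. Both barriers count from the separated molecules, at B3LYP-D3(BJ)/def2-SVP in the gas phase, with geometries and harmonic frequencies of that level; in this class two molecules meet at the saddle point. A barrier with zero-point energy is the electronic barrier plus the change in the energy that vibrations retain at absolute zero. This step's barrier is 6.0 kcal/mol in electronic energy and 7.2 kcal/mol with zero-point energy: a correction of +1.2 kcal/mol. In the 48 steps counted for this class the median correction is +0.8 kcal/mol, four in five from +0.5 kcal/mol to +1.3 kcal/mol; this step's correction lies inside that range. On a further step of the class add 0.8 kcal/mol to the electronic barrier and keep a margin of 0.5 kcal/mol: that held in at least four of five counted steps. Checked on this step itself: 6.8 kcal/mol from the rule, 7.2 kcal/mol from the calculation, a distance of 0.4 kcal/mol, inside the margin.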